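Which bonds have to be made and broken in `COC(OC)[C:2]1=[C:3](C)[C:8](=O)[C:5](=[O:1])[O:4]1>>COC(OC)[C:2]([C:3](C)=[C:8]=O)=[O:4].[C-:5]#[O+:1]`? Two bonds break, O4-C5 and C5-C8. No bond forms between atoms that start apart: every other change is a change of order in a bond that is already there.

What does the starting structure look like? The reactant `COC(OC)[C:2]1=[C:3](C)[C:8](=O)[C:5](=[O:1])[O:4]1` is a five-membered ring built from C2, C3, C8, C5 and O4. C3-C2 is the double bond of that ring, with the dimethoxymethyl group on C2 and the methyl group on C3. C8 is a ketone carbon with an oxygen of its own. C5 carries the carbonyl oxygen O1 and is bonded to the ring oxygen O4, which makes C5 an ester carbon.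

What leaves the ring? C5 is held in the ring by O4-C5 and by C5-C8. With both of these broken, C5 has O1 as its one partner, and the pair departs as carbon monoxide, `[C-:5]#[O+:1]`. C5-O1 rises to a triple bond, and the drawing puts a formal minus charge on C5 and a formal plus charge on O1.

What stays behind? The remaining atoms form the open chain `COC(OC)[C:2]([C:3](C)=[C:8]=O)=[O:4]`. O4 now has C2 as its one partner, and O4-C2 rises to a double bond, which makes C2 a ketone carbon. C8 keeps its oxygen, and C8-C3 rises to a double bond, which gives a ketene ending in C3 and C8. C3-C2 drops to a single bond. The methyl group and the dimethoxymethyl group keep all their bonds, and one molecule has become two.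

How high is the pass between these structures?

No structure was relaxed in a solvent: each number there rests on single points at the gas-phase geometries and is set against the gas phase; energies are electronic, at B3LYP-D3(BJ)/def2-SVP, the barrier counted from the minimum at the reactant end of the path; 0.5 kcal/mol or less counts as about the same. The calculation finds for this ring opening a barrier of 29.6 kcal/mol in the gas phase. Acetonitrile raises the barrier by 3.7 kcal/mol in the conductor-like model and raises it by 5.1 kcal/mol in SMD. Toluene raises the barrier by 2.0 kcal/mol in the conductor-like model and raises it by 3.1 kcal/mol in SMD. In the conductor-like model the barrier comes out 1.7 kcal/mol higher in acetonitrile than in toluene.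

By charge is meant the IAO charge. As drawn, C2 and C3 are the carbons of the ring double bond, C8 is the ketone carbon, C5 is the ester carbon, O1 is its carbonyl oxygen and O4 is the ring oxygen; O4-C5 and C5-C8 break, O4-C2 and C8-C3 rise to a double bond, C5-O1 rises to a triple bond, and C3-C2 drops to a single bond. At the transition state the labelled atoms bear about as much charge, signs aside, as at the reactant end of the path. Take 100 steps computed alike whose labelled atoms bear about as much charge, signs aside, at the transition state: acetonitrile in the conductor-like model lowers the barrier in 51 of them, leaves it about the same in 33 and raises it in 16; this step is among the 16 with the higher barrier; in SMD acetonitrile raises this step's barrier.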